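`[H]/N=C(/C)[N+:9](C)([O-:1])[CH:3]=C`

I start with the ring. Three atoms make it: N9, O1 and C3. In the reactant `[H]/N=C(/C)[N+:9](C)([O-:1])[CH:3]=C` two of its sides are already bonds. N9 carries O1, and N9 carries C3. The third side, between O1 and C3, is open.

I read the charges as drawn. N9 is a positive nitrogen with four partners: the oxygen O1, a methyl group, the carbon of the imine unit, and the vinyl carbon C3. O1 holds the negative charge and has N9 as its only neighbour.

Now the product, `[H]/N=C(/C)[N:9](C)[O:1][CH:3]=C`. There C3 sits on O1. N9 has three partners and no formal charge, and O1 has none either. The vinyl group has moved from nitrogen to the neighbouring oxygen. The nitrogen-oxygen bond is drawn single on both sides, and I leave it alone.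

I commit to the list of changes. C3-O1 forms. N9-C3 breaks. That is two bonds, with C3 in each of them.

My questions are these. Where on the path does the transition state lie? Which of the two bonds has come further there? How high is the climb? Where do the atoms stand at the product end?

I fix my terms next: by bond order is meant the Wiberg bond order in the IAO basis, by charge the IAO charge. For energies I need a convention as well: what follows is electronic energy at B3LYP-D3(BJ)/def2-SVP in the gas phase wherever nothing else is named, with each barrier counted from the minimum at the reactant end of the path.

I take the location of the top. The calculation says that the transition state lies at 33% of the stretch of the path in which the bonds change. I look at C3 at that place, held between nitrogen and oxygen, and I want both of its distances. The calculation gives that 33% into the stretch of the path in which the bonds change, the electronic energy at B3LYP-D3(BJ)/def2-SVP in the gas phase stands at 27.3 kcal/mol above the minimum at the reactant end of the path; C3-O1 is 1.64 Å long (bond order 0.55), N9-C3 is 1.59 Å long (0.65).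

Which bond has come further? According to the calculation, C3-O1 is further along than N9-C3 at the transition state. As for the position of the top, judged by how far the bond changes have come, the transition state is early.

I check each bond on its own scale. The calculation finds that C3-O1 reaches half of its change at 33% of the stretch of the path in which the bonds change. It also finds that N9-C3 reaches half of its change at 44% of that stretch.

Is there a resting place on the way, or just one hump? In the calculation, the path has a single stage.

Now the height. The calculation gives the climb as a barrier of 27.3 kcal/mol in electronic energy above the minimum at the reactant end of the path at B3LYP-D3(BJ)/def2-SVP in the gas phase. On the same geometry the second method gives a barrier of 29.7 kcal/mol in electronic energy above the minimum at the reactant end of the path at ωB97M-V/def2-TZVP//B3LYP-D3(BJ)/def2-SVP in the gas phase.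

One thing remains, the product end. I look at C3 again. What is its distance to O1 there, and what is left between it and N9? The calculation gives that 99% into the stretch of the path in which the bonds change, the electronic energy at B3LYP-D3(BJ)/def2-SVP in the gas phase stands at -9.0 kcal/mol above the minimum at the reactant end of the path; C3-O1 is 1.39 Å long (bond order 0.97), N9-C3 is 2.12 Å long (0.04).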